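What changes between the two sides of this step, atom by atom, and what sits at the reacting atoms?

Start with the groups on the reacting atoms in the reaction as drawn: `[CH:4]#[N+:1][NH-:5].CC(=O)N(C)[C:8](C)=[CH2:7]>>CC(=O)N(C)[C@:8]1(C)[CH:4]=[N:1][NH:5][CH2:7]1`. As drawn, from left to right, this step is a 1,3-dipolar cycloaddition of a nitrile imine to an alkene.

The nitrile imine `[CH:4]#[N+:1][NH-:5]` is a chain of three atoms: C4 carries one hydrogen and is triply bonded to N1, the central atom with the formal positive charge, and N5 at the far end carries one hydrogen and the formal negative charge. In the alkene `CC(=O)N(C)[C:8](C)=[CH2:7]`, C7 is a methylene end, and its double-bond partner C8 bears a methyl group and an amide nitrogen; that nitrogen in turn carries a methyl group and an acetyl group. The product `CC(=O)N(C)[C@:8]1(C)[CH:4]=[N:1][NH:5][CH2:7]1` is a ring of five atoms, running C8, C4, N1, N5, C7 and back to C8. Two bonds form: C4-C8 joins the carbon end of the chain to the substituted alkene carbon, and N5-C7 joins the other end of the chain to the methylene end. C4-N1, triple in the reactant, is drawn double in the product, and C8-C7 drops to a single bond. The formal charges on N1 and N5 are absent from the product. C8 now bears four different groups and is drawn with one configuration.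

One set of geometries, optimised at B3LYP-D3(BJ)/def2-SVP, serves both levels; the energies are electronic, in the gas phase; each reaction energy is taken between the separate, relaxed molecules of the two sides. This step's reaction energy reads -56.6 kcal/mol at B3LYP-D3(BJ)/def2-SVP and -62.8 kcal/mol at ωB97M-V/def2-TZVP: the reaction energy shifts by -6.2 kcal/mol. For this class (323 counted steps), the shift has a median of -5.1 kcal/mol, eight of ten from -6.4 kcal/mol to -2.9 kcal/mol; among those counted, this step lies inside that span. For a further step in this class, take 5.1 kcal/mol off the value at B3LYP-D3(BJ)/def2-SVP, and the result estimates that step's reaction energy at ωB97M-V/def2-TZVP, allowing 2.2 kcal/mol (how far that span reaches from its median); what the margin covers is the shift's spread among the counted steps, not the error of either level. Worked on this step, -56.6 kcal/mol less 5.1 kcal/mol makes -61.7 kcal/mol; at ωB97M-V/def2-TZVP the calculation gives -62.8 kcal/mol, a gap of 1.1 kcal/mol, inside the margin.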